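`C/[N:3]=[CH:5]/[O:8][C:9](=O)C1CCCC1`

Take N3-C9 and O8-C9: which of these has to be made, and which has to be broken? You read it off the drawing: `C/[N:3]=[CH:5]/[O:8][C:9](=O)C1CCCC1>>C[N:3]([CH:5]=[O:8])[C:9](=O)C1CCCC1`. The step drawn here, read from left to right, is a Mumm rearrangement.

What do you have on the left? One uncharged molecule, with an open chain that runs from a methyl group to a ring. Walk along that chain atom by atom. N3 bears the methyl group and is double-bonded to C5, a carbon with one hydrogen. O8 is the bridge from C5 to C9, and C9 is a carbonyl carbon. The ring on that carbonyl is a cyclopentane ring, five carbons in all.

What do you have on the right? One uncharged molecule again, an isomer of the first, and this one is an imide. Its N3 stands between two carbonyl carbons: C5 of a formyl group and C9 of the cyclopentanecarbonyl group.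

Which bond is new? N3-C9 forms. Which bond is gone? O8-C9 breaks, and O8 is left bonded to C5 alone. And the two bonds at C5? C5-O8 rises to a double bond, while C5-N3 drops to a single bond.

Both reaction energies are differences between the reactant and the product, each at its lowest located minimum, product side less reactant side; in this class one molecule becomes another; everything here is at B3LYP-D3(BJ)/def2-SVP in the gas phase, the geometries and harmonic frequencies too; free energies are for ideal gases at 298.15 K, each species at 1 atm. This step's reaction energy is -21.5 kcal/mol in electronic energy and -19.2 kcal/mol in free energy: a correction of +2.3 kcal/mol. +1.4 kcal/mol is the entropy term by itself: with the count of molecules unchanged, translation carries over and rotation nearly so; zero-point energy and thermal enthalpy make up the other +0.9 kcal/mol of the correction. Leaving the class aside and counting all 14,077 computed steps in which one molecule becomes another, none larger than 26 non-hydrogen atoms, the corrections centre on a median of 0.0 kcal/mol, with four in five between -1.7 kcal/mol and +2.8 kcal/mol; where no class is known, nothing is added to the electronic reaction energy; keep a margin of 2.8 kcal/mol. Counting this class alone, 147 steps give a median correction of +1.7 kcal/mol, four in five between +1.0 kcal/mol and +2.3 kcal/mol; this step lies at the upper end of that range. Knowing the class sharpens the estimate: add 1.7 kcal/mol to the electronic reaction energy of a further step to reach the one in free energy, margin 0.7 kcal/mol, that range's farthest reach from its median; what the margin covers is the correction's spread, not the error of a reaction energy. Here the rule by the count of molecules leaves -21.5 kcal/mol as it stands, and the calculation gives -19.2 kcal/mol: a gap of 2.3 kcal/mol, inside that rule's margin of 2.8 kcal/mol. The class's rule yields -21.5 kcal/mol plus 1.7 kcal/mol, that is -19.8 kcal/mol, and leaves 0.6 kcal/mol to the computed -19.2 kcal/mol: inside the class's margin of 0.7 kcal/mol; of the two the class's rule lands nearer.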